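`Fc1c(F)c(F)c([C:4]([CH:2]=[C:5]=[O:9])=[O:7])c(F)c1F.C[C:10]#[CH:1]`

The bonds O7-C1 and C5-C10 have to be made in `Fc1c(F)c(F)c([C:4]([CH:2]=[C:5]=[O:9])=[O:7])c(F)c1F.C[C:10]#[CH:1]>>C[c:10]1[c:5](=[O:9])[cH:2][c:4](-c2c(F)c(F)c(F)c(F)c2F)[o:7][cH:1]1`, and no bond has to be broken outright. The step drawn here, read from left to right, is a [4+2] cycloaddition of an alpha-oxoketene with an alkyne to a 4H-pyran-4-one.

What are the two molecules? The alpha-oxoketene `[O:9]=[C:5]=[CH:2][C:4](=[O:7])c1c(F)c(F)c(F)c(F)c1F` holds a chain of four reacting atoms: O7, C4, C2 and C5. O7 is double-bonded to C4, and C4 carries a pentafluorophenyl ring and is singly bonded to C2. C2 bears one hydrogen and is double-bonded to C5, the ketene carbon, which also carries the oxygen O9 by a double bond. The alkyne `[CH:1]#[C:10]C` is propyne: C1 bears a hydrogen, C10 bears a methyl group, and the two are joined by a triple bond.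

Which end meets which? O7, at one end of the chain, is joined to C1, the alkyne carbon with the hydrogen. C5, at the other end, is joined to C10, the alkyne carbon with the methyl group. The chain supplies four atoms of the new ring and the alkyne supplies two.

What becomes of the bonds already present? O7-C4 drops to a single bond. C4-C2 rises to a double bond. C2-C5 drops to a single bond. C1-C10 goes from a triple bond to a double bond.

What is new in the product? A six-membered ring of O7, C1, C10, C5, C2 and C4 has closed, with O7 as its ring oxygen. C5 is now a ring ketone carbon that bears O9, the methyl group stands on C10, and the pentafluorophenyl ring stands on C4.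

Gas phase, electronic energies, barriers from the separated molecules; the geometries come from B3LYP-D3(BJ)/def2-SVP. This step's barrier is 21.5 kcal/mol at B3LYP/def2-SVP and 15.6 kcal/mol at B3LYP-D3(BJ)/def2-SVP: it moves by -5.9 kcal/mol. Among the 47 steps of its class computed alike the median move is -5.9 kcal/mol; between -7.9 kcal/mol and -5.5 kcal/mol lie eight of ten: this step lies inside that span. What to allow for on a next step of this class computed alike: 2.0 kcal/mol around the barrier at B3LYP/def2-SVP with the class's median added, as in eight of ten or more of these steps. For this step the sum is 15.6 kcal/mol and the barrier at B3LYP-D3(BJ)/def2-SVP 15.6 kcal/mol: 0.0 kcal/mol apart, within the allowance. With the geometries unchanged, a better level, ωB97M-V/def2-TZVP, gives this step a barrier of 23.4 kcal/mol.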